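The forecaster saw only the drawn structures, the list of bonds that change, the level of theory and the medium; no energy, length or bond order from the calculation was available to it. The reaction is `C[CH:2](C)[N:8]([NH-:4])[CH:9]=[NH2+]>>[H]/[N:4]=[N:8]\[CH:9](N)[CH:2](C)C`. In the reactant `C[CH:2](C)[N:8]([NH-:4])[CH:9]=[NH2+]` the nitrogen N8 carries three groups: the isopropyl carbon C2, the formally anionic nitrogen N4, and the carbon C9, which is drawn with a double bond to a formally cationic terminal nitrogen. In the product `[H]/[N:4]=[N:8]\[CH:9](N)[CH:2](C)C` the isopropyl group stands on C9, the terminal nitrogen has become an amino group, and both formal charges are gone. Reading the two drawings against each other, C2-N8 breaks and C9-C2 forms. N8-N4 rises to a double bond, and the double bond between C9 and the terminal nitrogen drops to a single bond. The reacting atoms C2, N8 and C9 form a ring of three atoms at the transition state.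

The forecaster pictured a shift of the alkyl group between neighbouring atoms, with C2 bridging N8 and C9. It reasoned that such a shift of a saturated carbon would be electronically awkward and that some barrier should therefore remain. The forecaster argued that the two methyl groups on C2 would stabilise any partial radical or cationic character arising there. It thought that C9 would accept the migrating group readily and that the lone pair on N4 would push strongly. The forecaster assumed that a charge-separated reactant without a surrounding medium would already lie high in energy, so the climb was expected to be eased further. For the geometry, both partial bonds were expected to be stretched to a like degree. The forecaster reasoned that the forming bond should be somewhat the longer of the two, since it judged a bond between two carbons to be intrinsically longer than one between carbon and nitrogen. The forecaster judged that the geometric demands of the bridged arrangement would place the saddle point about midway along the path.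

The geometry comes first. The bond that must give way starts as C2-N8 measuring 1.49 Å at the reactant end of the path, and the optimised saddle point has C2-N8 measuring 2.26 Å at the transition state. The forecast of 2.02 Å for C2-N8 was 0.24 Å too short. The other partial bond of the three-membered arrangement appears as C9-C2 measuring 2.49 Å, on its way to C9-C2 measuring 1.55 Å at the product end of the path. For this contact, the blind forecast of 2.15 Å for C9-C2 at the transition state was 0.34 Å too short. The vibrational analysis of the saddle point gives a single imaginary frequency of 218i cm-1, and within that mode C2-N8 makes up 61% of the stretching of the two forming and breaking bonds in the imaginary mode.

For the energy a convention is needed: the level is ωB97M-V/def2-TZVP//B3LYP-D3(BJ)/def2-SVP in the gas phase and the energies are given in electronic energy, unless something else is named; a barrier is counted from the minimum at the reactant end of the path. The migration then faces a 47.9 kcal/mol barrier in electronic energy above the minimum at the reactant end of the path at ωB97M-V/def2-TZVP//B3LYP-D3(BJ)/def2-SVP in the gas phase. The blind forecast of 25.0 kcal/mol for the barrier in electronic energy above the minimum at the reactant end of the path at ωB97M-V/def2-TZVP//B3LYP-D3(BJ)/def2-SVP in the gas phase was 22.9 kcal/mol too low. The products are reached with a -15.0 kcal/mol reaction energy in electronic energy between the minima at the two ends of the path at ωB97M-V/def2-TZVP//B3LYP-D3(BJ)/def2-SVP in the gas phase.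

What remains is how far the bonding has changed at the saddle point. In what follows, the charges are IAO charges and the bond orders are of Wiberg's kind, in the IAO basis, at B3LYP-D3(BJ)/def2-SVP. The two partial bonds are C2-N8 with a bond order of 0.21 at the transition state and C9-C2 with a bond order of 0.22. In terms of progress, C2-N8 has made 78% of its change in bond order, whereas C9-C2 has made 22% of its change in bond order. Across both bonds, the two forming and breaking bonds have made 50% of their change in bond order on average. Regarding the position of the saddle point along the path, the blind forecast that the transition state would be central holds: the saddle point is central.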